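`[CH:9]#[N+:8][S-:7].C[C:1](C)=[CH:5]c1ccc(Cl)cc1`

Two bonds have to be made in this step, C9-C1 and S7-C5, and each joins one end of a three-atom unit to one end of an alkene. The other changes are in bonds that stay in place: C9-N8 is drawn triple on the left and double on the right, and C1-C5 drops to a single bond. Here is the step as drawn, with labels on the reacting atoms: `[CH:9]#[N+:8][S-:7].C[C:1](C)=[CH:5]c1ccc(Cl)cc1>>C[C:1]1(C)[CH:9]=[N:8][S:7][C@H:5]1c1ccc(Cl)cc1`.

One partner is `[CH:9]#[N+:8][S-:7]`. Its carbon, C9, carries one hydrogen and is triple-bonded to N8, which carries a formal plus charge; N8 is joined to S7, which carries a formal minus charge. The other partner, `C[C:1](C)=[CH:5]c1ccc(Cl)cc1`, is an alkene with two different ends: C1 carries two methyl groups, and C5 carries one hydrogen and a para-chlorophenyl ring. The drawing pairs C9 with C1 and S7 with C5. In the product, `C[C:1]1(C)[CH:9]=[N:8][S:7][C@H:5]1c1ccc(Cl)cc1`, the atoms C1, C9, N8, S7 and C5 are linked in that order and back to C1, while C1 keeps its two methyl groups and C5 keeps its aryl ring. That product holds a five-membered ring. As drawn, from left to right, this step is a 1,3-dipolar cycloaddition of a nitrile sulfide to an alkene.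

For anyone planning this reaction, the drawing leaves open where the top of the climb lies, how high it is, and how the two new bonds share the work. Unless something else is named, an energy here is an electronic energy at B3LYP-D3(BJ)/def2-SVP in the gas phase, and a barrier is counted from the complex of the two partners. By bond order is meant the Wiberg bond order in the IAO basis.

Start with the atoms of the new bonds, C9 with C1 and S7 with C5. At 2% of the stretch of the path in which the bonds change the electronic energy at B3LYP-D3(BJ)/def2-SVP in the gas phase is 9.6 kcal/mol above the complex of the two partners, with C9-C1 at 2.58 Å (bond order 0.06), S7-C5 at 3.09 Å (0.05).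

Where does the transition state lie? The transition state comes at 22% of the stretch of the path in which the bonds change. Judged by how far the bond changes have come, the transition state is early.

How high is the climb to it? Reaching it costs a barrier in electronic energy above the complex of the two partners at B3LYP-D3(BJ)/def2-SVP in the gas phase that comes to 13.7 kcal/mol. Beside it stands a barrier in electronic energy above the complex of the two partners at ωB97M-V/def2-TZVP//B3LYP-D3(BJ)/def2-SVP in the gas phase that comes to 17.9 kcal/mol.

Do the two new bonds change together or one after the other? Along the path C9-C1 changes before S7-C5. C9-C1 reaches half of its change at 31% of the stretch of the path in which the bonds change, and S7-C5 reaches half of its change at 47% of that stretch. The path has a single stage.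

The lengths to read at the next point are those of C9-C1 and S7-C5, with their bond orders beside them. At 49% of the stretch of the path in which the bonds change the electronic energy at B3LYP-D3(BJ)/def2-SVP in the gas phase is 0.1 kcal/mol below the complex of the two partners, with C9-C1 at 1.67 Å (bond order 0.83), S7-C5 at 2.80 Å (0.49). At 49% of that stretch the path is not yet at its end: the energy there lies 35.5 kcal/mol above the minimum at the product end of the path. The calculation gives a reaction energy in electronic energy between the minima at the two ends of the path at B3LYP-D3(BJ)/def2-SVP in the gas phase that comes to -35.6 kcal/mol. This step's reaction energy is better taken from ωB97M-V/def2-TZVP, which on the same geometries gives -45.4 kcal/mol.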